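Read as drawn, the reaction `C[C:8](/[CH:6]=[C:3](/c1cc(F)cc(F)c1)[CH:2]=[CH2:7])=[C:9]=O>>C[C:8]1=[CH:6][C:3](c2cc(F)cc(F)c2)=[CH:2][CH2:7][C:9]1=O` carries two substituents on its carbon chain: a methyl group on C8 and, on C3, a difluorophenyl group with its two fluorine atoms meta to the point of attachment. As drawn, from left to right, this step is a six-electron ring closure of a dienylketene to a cyclohexa-2,4-dienone.

The two carbons that meet in the new bond carry neither of these groups. C7 is a methylene end, with two hydrogens and a double bond to C2. C9 is the central carbon of the ketene unit, bonded to oxygen and to C8, and it bears no hydrogen. Next to C9 stands C8, the ketene carbon with the methyl group. Next to C7 stands C2, which carries one hydrogen. C6 also carries one hydrogen, and it links C8 to C3, the carbon with the difluorophenyl group. The double bond C6-C3 is drawn with C8 and C2 cis to each other and the difluorophenyl group trans to C8.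

Between the two structures, the open chain becomes a ring. C9-C7 forms, and it is the one new bond of the step. No bond breaks outright; the other changes are changes of order along the chain. C9-C8 drops to a single bond. C8-C6 rises to a double bond. C6-C3 drops to a single bond. C3-C2 rises to a double bond. C2-C7 drops to a single bond. The drawn product has a six-membered ring running through C9, C8, C6, C3, C2 and C7, and the carbon-oxygen double bond remains at C9. In that ring the methyl group on C8 stands next to the carbonyl carbon, and C7 is a methylene between C2 and C9. The difluorophenyl group stays on C3, which is now doubly bonded to C2. No hydrogen moves in this step.

Energies are electronic, at B3LYP-D3(BJ)/def2-SVP in the gas phase, counted from the minimum at the reactant end of the path; how far a bond has come means the share made of its change in Wiberg bond order between the path's two ends. 6.4 kcal/mol up to the saddle point, -32.8 kcal/mol from end to end of the path. At the saddle point C9-C7 measures 2.23 Å (bond order 0.26). The 94 steps of its class, computed alike, have a median of 28% for how far the forming bond has come at the saddle point, and eight of ten lie between 25% and 29%; here it is 25%: this step lies at the lower edge of that span, within a point of its end. These steps split at their median reaction energy, -28.2 kcal/mol: the more downhill half has its saddle points at a median of 27%, the other half at 28%: within a point of each other: in this class the two halves do not part; this step is of the more downhill half. Three classes, computed alike and ordered by their median reaction energies, each with that median and, behind it, the median of how far the bonds have come at its saddle points: 405 steps of the kind a 1,3-dipolar cycloaddition of a sulfine (a thiocarbonyl oxide) to an alkyne: -57.5 kcal/mol, 30%; this step's own class, 94 steps: -28.2 kcal/mol, 28%; 210 steps of the kind an electrocyclic ring opening of a cyclobutene: -9.5 kcal/mol, 45%. On a next step of this step's class allow for 3 points to either side of the class's median: eight of ten or more of its steps lie within that. At the more reliable ωB97M-V/def2-TZVP the median reaction energy for the 1,3-dipolar cycloaddition of a sulfine to an alkyne would be about -50 kcal/mol in place of -57.5 kcal/mol.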